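A: The forecaster's first thought went to the azo bridge in this step: `COC(=O)[C@@H]1[C@@H](C(F)(F)F)[C@:2]2(C)[N:3]=[CH:6][C@H:4]1[N:7]=[N:1]2>>COC(=O)[C@@H]1[C@@H](C(F)(F)F)[C:2](C)=[N:3][CH:6]=[CH:4]1.[N:7]#[N:1]`.

B: The step drawn here, read from left to right, is a retro-Diels-Alder loss of dinitrogen from the bicyclic adduct of an azine and an alkene.

A: Read the drawing with me. C2 carries the methyl group and is bonded to N1, N3 and the carbon with the trifluoromethyl group. C4 carries a hydrogen and is bonded to N7, C6 and the carbon with the ester group. The six-membered ring runs through C2, N3, C6, C4, N7 and N1.

B: Which bonds have to change?

A: C2-N1 and N7-C4 break, and N1 and N7 leave as dinitrogen. C2-N3 rises to a double bond, C4-C6 rises to a double bond, N1-N7 rises to a triple bond, and C6-N3 drops to a single bond.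

B: What did the forecaster make of that?

A: The forecaster reasoned that dinitrogen would be an exceptionally stable fragment to lose, and that the remaining ring would gain conjugation. The forecaster concluded that so large a driving force should give an early transition state.

B: Did it treat the two breaking bonds as equal?

A: The forecaster judged them unequal. It reasoned that C2, with its methyl group and its bond to N3, would support developing positive or radical character better than C4. The forecaster expected C2-N1 to be the longer of the two at the transition state.

B: And the height of the barrier?

A: The forecaster thought that an azo bridge locked in a bicyclic frame should be costly to expel. It reasoned that the imine in the ring would preform part of the product diene, so the cost should be lower than for a saturated bridge.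

B: Now the calculation. What marks the saddle point?

A: The optimised structure has a single imaginary frequency of 494i cm-1. Of the stretching of the two breaking bonds in the imaginary mode, C2-N1 makes up 46%.

B: Begin with C2-N1.

A: The calculation has C2-N1 at 1.52 Å at the reactant end of the path and C2-N1 at 1.81 Å at the transition state. The forecast of 2.15 Å for C2-N1 was 0.34 Å too long.

B: Turn to the other bond, N7-C4.

A: Here the path runs through N7-C4 at 1.51 Å at the reactant end of the path and N7-C4 at 1.82 Å at the transition state. The forecast of 1.95 Å for N7-C4 was 0.13 Å too long, which counts as a hit.

B: How do the two stand against each other at the saddle point?

A: C2-N1 at the transition state, 1.81 Å, and N7-C4, 1.82 Å, are about the same.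

B: What else does the saddle point hold?

A: By bond order is meant the Wiberg bond order in the IAO basis, by charge the IAO charge, at B3LYP-D3(BJ)/def2-SVP. The transition state carries a bond order of 0.58 for C2-N1 at the transition state and a bond order of 0.58 for N7-C4. Elsewhere in the ring it carries a bond order of 1.23 for C2-N3, a bond order of 1.23 for C4-C6 and a bond order of 1.61 for C6-N3. Between the two nitrogens stands a bond order of 2.33 for N1-N7.

B: How far along does that put the step?

A: The two breaking bonds have made 37% of their change in bond order on average. N7-C4 and C2-N1 are about equally far along at the transition state, and the saddle point has a synchronicity of 0.99 at the transition state. The blind forecast that the transition state would be early holds: the transition state is early.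

B: That leaves the energies. On what footing do they stand?

A: The level is ωB97X-D/def2-TZVP//B3LYP-D3(BJ)/def2-SVP in the gas phase and the energies are given in electronic energy, unless something else is named; a barrier is counted from the reactant at its lowest located minimum. For the whole step the calculation gives a reaction energy of -37.4 kcal/mol in electronic energy between the separate, relaxed molecules of the two sides at ωB97X-D/def2-TZVP//B3LYP-D3(BJ)/def2-SVP in the gas phase.

B: And the climb to the saddle point?

A: The path has a 10.0 kcal/mol barrier in electronic energy above the reactant at its lowest located minimum at ωB97X-D/def2-TZVP//B3LYP-D3(BJ)/def2-SVP in the gas phase. The blind forecast of 31.0 kcal/mol for the barrier in electronic energy above the reactant at its lowest located minimum at ωB97X-D/def2-TZVP//B3LYP-D3(BJ)/def2-SVP in the gas phase was 21.0 kcal/mol too high.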